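The reactant `COC(=O)c1ccc([C:2](=O)[O:9]/[CH:1]=[N:8]/C)cc1` has a benzene ring bonded to the carbonyl carbon C2, and C2 also carries the single-bonded oxygen O9. The product is `COC(=O)c1ccc([C:2](=O)[N:8](C)[CH:1]=[O:9])cc1`. The step drawn here, read from left to right, is a Mumm rearrangement.

The six-membered ring of the reactant bears two carbonyl carbons, para to each other: C2 and the carbon of a methyl ester group. O9 links C2 to C1, a carbon that carries one hydrogen. C1 is joined by a double bond to N8, and N8 carries a methyl group. The labelled atoms form an open chain, with O9 and C1 standing between C2 and N8. Neither structure bears a formal charge, and the two structures are isomers.

In the step as drawn, C2 passes from O9 to N8. N8-C2 forms and O9-C2 breaks. C1-O9 rises to a double bond, and C1-N8 drops to a single bond. In the product N8 is bonded to three carbons: C2, C1 and the methyl carbon. C2 is the carbonyl carbon of an amide link to N8, and C1, with O9 and its hydrogen, is a formyl group on the same nitrogen. The reactant holds two carbonyl groups and the product three.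

One level serves throughout, B3LYP-D3(BJ)/def2-SVP, and the energies are electronic; a solvent model enters by single points alone, on the geometries optimised in the gas phase; barriers are heights above the reactant at its lowest located minimum. This step's barrier is 21.7 kcal/mol in a conductor-like polarizable continuum model of acetonitrile and 21.2 kcal/mol in the SMD (solvation model based on density) continuum model of acetonitrile, and the shift is -0.5 kcal/mol. Across the 155 steps counted in this class, the shifts centre on a median of -0.5 kcal/mol, with eight of ten inside -0.8 kcal/mol to -0.3 kcal/mol; this step, itself counted, lies within that span. For a further step that belongs to this class, the barrier in the conductor-like model of acetonitrile less 0.5 kcal/mol serves as the estimate of the one in the SMD model of acetonitrile; that estimate has a margin of 0.3 kcal/mol, the farthest that the span runs from its median; the margin is as wide as the shift scatters in the class and says nothing of a model's accuracy; more than half of the median shift is margin here (0.3 kcal/mol of 0.5 kcal/mol): the direction carries to a further step, the size much less so. Put to this step, the rule gives 21.7 kcal/mol less 0.5 kcal/mol, or 21.2 kcal/mol: to the tenth the barrier computed in the SMD model of acetonitrile; without the 0.5 kcal/mol of the rule the gap is 0.5 kcal/mol.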